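Two bonds have to be made in `CC(=O)[C:3](C)=[N+:9]=[N-:8].C[C:5](C1CC1)=[S:7]>>CC(=O)[C@@:3]1(C)[N:9]=[N:8][C@:5](C)(C2CC2)[S:7]1`: C3-S7 and N8-C5. Nothing breaks outright on the drawing: C3-N9 drops to a single bond, and so does S7-C5. N9-N8 is drawn double on both sides. The step drawn here, read from left to right, is a 1,3-dipolar cycloaddition of a diazo compound to a thiocarbonyl group. Partner A is `CC(=O)[C:3](C)=[N+:9]=[N-:8]`, which bears C3, N8 and N9, and partner B is `C[C:5](=[S:7])C1CC1`, which bears C5 and S7.

Now the neighbours of the reacting atoms. C3 carries a methyl group and an acetyl group, so the carbon that ends up bonded to sulfur has a carbonyl group right beside it. C5 carries a methyl group and a cyclopropyl ring. The product has a five-membered ring. Going round it, I meet C3, N9, N8, C5, S7 and then C3 again.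

Things to pin down. Is there one saddle point between the two ends, or a stopover at an intermediate? Do the two new bonds grow in one motion, or does one wait for the other? The path has a single stage, and along the path N8-C5 and C3-S7 change together.

So what does the saddle point look like? Its reacting atoms form a ring of five atoms, and the shape is s-cis: the oxygen of the carbonyl group on C3 lies on the same side of its bond to C3 as C3-N9. The optimised structure has C3-S7 at 2.44 Å and N8-C5 at 2.09 Å at the transition state. For scale, the finished ring has a C3-S7 distance of 1.86 Å at the product end of the path and an N8-C5 distance of 1.48 Å.

Distances alone leave the electrons out, so on to bonding. By bond order is meant the Wiberg bond order in the IAO basis, by charge the IAO charge. The new bonds stand at C3-S7 with a bond order of 0.33 at the transition state and N8-C5 with a bond order of 0.39. The bonds already present in the partners stand at C3-N9 with a bond order of 1.27, S7-C5 with a bond order of 1.41 and N9-N8 with a bond order of 2.23.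

Where between the two ends does this structure lie? The two forming bonds have made 38% of their change in bond order on average, and the saddle point is early.

Which partner hands over electrons on the way there? Partner A has given up 0.12 e of charge at the transition state, and partner B has taken up 0.12 e of charge at the transition state. Where does partner A feel it? The carbon bearing the acetyl group has -0.11 e on C3 at the reactant end of the path and 0.01 e on C3 at the transition state. And the frontier orbitals? The gap from the HOMO of partner A to the LUMO of partner B at B3LYP-D3(BJ)/def2-SVP, 4.6 eV, is larger than the gap from the HOMO of partner B to the LUMO of partner A at B3LYP-D3(BJ)/def2-SVP, 4.1 eV.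

Now the height of the climb. Unless something else is named, barriers are counted from the complex of the two partners and given in electronic energy with zero-point energy, in the gas phase, at B3LYP-D3(BJ)/def2-SVP. In the calculation, keeping the structures of the saddle point and of the minima on both sides as B3LYP-D3(BJ)/def2-SVP gave them, the barrier in electronic energy with zero-point energy above the complex of the two partners in the gas phase is 15.8 kcal/mol at B3LYP-D3(BJ)/def2-SVP, 16.9 kcal/mol at M06-2X/6-311+G(d,p), 16.3 kcal/mol at M06-2X/6-31G(d) and 16.6 kcal/mol at ωB97M-V/def2-TZVP.

What does a polar continuum do to this climb? In the calculation, the barrier, counted from the separated molecules, rises by 1.6 kcal/mol on the way from the gas phase into the SMD (solvation model based on density) continuum model of acetonitrile, at B3LYP-D3(BJ)/def2-SVP, in electronic energy.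

Last question: where does the step end? The path closes with a reaction energy of -6.5 kcal/mol at B3LYP-D3(BJ)/def2-SVP in the gas phase, in electronic energy with zero-point energy, between the minima at the two ends of the path. B3LYP-D3(BJ)/def2-SVP puts this step's reaction energy too high: on the same geometries ωB97M-V/def2-TZVP gives -15.4 kcal/mol with zero-point energy.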